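`CC[CH2:6][C@H:5]1[C@H:8]([O:1]C(C)=O)[C@@H:7]([OH:2])[C@@H:3]([O:4]C(C)=O)[C@H:9]([O:10]c2c(-c3ccc(O)cc3)oc3cc(O)cc(O)c3c2=O)[O:11]1`

Rings first. There is a sugar ring, and O10 on its C9 ties it to a fused pair: a benzene ring sharing an edge with an oxygen-containing ring that carries a ketone. That fused pair also holds a phenol ring on a single bond.

`CC[CH2:6][C@H:5]1[C@H:8]([O:1]C(C)=O)[C@@H:7]([OH:2])[C@@H:3]([O:4]C(C)=O)[C@H:9]([O:10]c2c(-c3ccc(O)cc3)oc3cc(O)cc(O)c3c2=O)[O:11]1`

The part that moves is the sugar ring itself, C9-C3-C7-C8-C5-O11. Around it sit a propyl chain on C5, an acetate on C8 through O1, a hydroxyl O2 on C7, an acetate on C3 through O4, and the aryloxy link on C9.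

The motion is a tetrahydropyran ring leaving its chair. In the chair, O10 on C9 is equatorial, O4 on C3 is equatorial, O2 on C7 is axial, O1 on C8 is axial and C6 on C5 is axial.

The forecaster, given only the drawing, judged this chair less comfortable than the usual sugar chair: the groups on C7, C8 and C5 alternate up and down, which puts O2 and the propyl carbon C6 on one face in a syn-diaxial contact, and leaving the chair should relieve that clash. The axial acetate O1 on C8 points the other way, so it was counted as a minor player. O10 and O4, gauche neighbours, were expected to be pushed into worse positions as the ring twists, while the aryloxy group on C9 has room to swing and the overlap of O11 with the C9-O10 bond might gain a little as O10 tilts. Any hydrogen bond from O2 to a neighbouring acetate oxygen was thought likely to survive or re-form, so it dropped out of the count. Starting from the bare ring, with its twist-boat well above the chair and its half-chair barrier higher still, the forecaster took the diaxial relief off both values and still placed the end above the start. The barrier was pinned on eclipsing through the half-chair, where the ring bonds around C3 and C7 flatten.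

Now the calculation. From the chair the ring goes over to a twist-boat. The step stops short of the other chair, which was not computed. Barriers are gas-phase electronic energies above the starting form; a free energy is named as such. OrbMol v2 mimics ωB97M-V/def2-TZVPD; it is a neural network potential and no DFT calculation; only one starting conformer was followed.

The calculation gives a 4.7 kcal/mol barrier in electronic energy and 4.8 kcal/mol as a free energy of activation (298 K, low modes after Grimme). The guess for the barrier, 8.5 kcal/mol, lay 3.8 kcal/mol too high. At the transition state the total pucker of the ring comes to 0.51 Å; it is 0.56 Å in the chair and 0.75 Å in the twist-boat. Counted from the start, the final form is 2.9 kcal/mol lower in electronic energy. In free energy the end lies at -3.0 kcal/mol against the start. The output also lists a return barrier of 7.6 kcal/mol in electronic energy. The guess for end minus start, 3.5 kcal/mol, lay 6.4 kcal/mol too high.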